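The forecaster thought of one cyclic hydrogen shuffle on seeing the two structures: two neighbouring hydrogens would move over onto a cumulated double bond, with no radicals or ions along the way. Partner A is `N[CH2:2][CH2:5]N`, which bears H2, C2, C5 and H5, and partner B is `C=[C:8]=[CH2:3]`, which bears C3 and C8. The products are `C=CC` and `N/C=C/N`.

Read off the drawing, H2 moves from C2 to C8, and H5 moves from C5 to C3. So H2-C2 and H5-C5 break, while C8-H2 and C3-H5 form. C2-C5 rises to a double bond, and C3-C8 drops to a single bond. C2 and C5 each carry an amino group. C8 is the central carbon of partner B, and C3 is one of its two end carbons. The reacting atoms C2, H2, C8, C3, H5 and C5 form a ring of six atoms at the transition state.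

The forecaster reasoned that the amino groups on C2 and C5 would make those hydrogens easier to release. It also expected conjugation in the product to steady the new double bond. Partner B should be a good acceptor with an electron-poor central carbon. The forecaster thought that adding hydrogen there would pay, since a cumulated system would become an ordinary alkene. The forecaster argued on the other side that two strong carbon-hydrogen bonds would have to break in concert with a carbon-carbon pi bond. It judged that the cyclic array would be awkward to reach, with each hydrogen far from both partners at once. The forecaster concluded that the amino groups and partner B would lower the barrier of the bare hydrocarbon case somewhat, and it inferred a single figure from that.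

The forecaster assumed that the overall step would be close to thermoneutral or mildly uphill. Such a step should have a transition state near the symmetric midpoint, with both breaking carbon-hydrogen bonds stretched to a similar degree. The forecaster reasoned that transfer to C8 would form the stronger new bond, so that H2-C2 should stretch slightly beyond H5-C5. The forecaster concluded that the transition state would be central, and it guessed one length for each of those two bonds.

Turn now to the calculation. What follows is electronic energy at M06-2X/def2-TZVP on geometries from B3LYP-D3(BJ)/def2-SVP in the gas phase wherever nothing else is named, with each barrier counted from the separated molecules. A practical opening question is what it takes to bend the two molecules into shape, and what they give back on contact. The 44.2 kcal/mol of electronic energy to distort partner A, the 21.1 kcal/mol of electronic energy to distort partner B and the electronic interaction energy of -26.0 kcal/mol between them add up to the barrier of 39.3 kcal/mol in electronic energy above the separated molecules at B3LYP-D3(BJ)/def2-SVP in the gas phase. The figure to carry forward is a 50.1 kcal/mol barrier in electronic energy above the separated molecules at M06-2X/def2-TZVP//B3LYP-D3(BJ)/def2-SVP in the gas phase. The blind forecast of 45.0 kcal/mol for the barrier in electronic energy above the separated molecules at M06-2X/def2-TZVP//B3LYP-D3(BJ)/def2-SVP in the gas phase came out 5.1 kcal/mol too low. Next comes a reaction energy in electronic energy between the separate, relaxed molecules of the two sides at M06-2X/def2-TZVP//B3LYP-D3(BJ)/def2-SVP in the gas phase that comes to -14.5 kcal/mol. At this level the step is downhill, so the forecaster's guess of close to thermoneutral or mildly uphill came out too high. On the orbital side, the gap from the HOMO of partner A to the LUMO of partner B at B3LYP-D3(BJ)/def2-SVP, 6.5 eV, is smaller than the gap from the HOMO of partner B to the LUMO of partner A at B3LYP-D3(BJ)/def2-SVP, 8.9 eV. The path has a single stage.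

Now the two carbon-hydrogen bonds that have to break. At C5 the stretch runs from H5-C5 measuring 1.10 Å at the reactant end of the path to H5-C5 measuring 1.22 Å at the transition state. The forecast of 1.33 Å for H5-C5 came out 0.11 Å too long. At C2 the stretch goes from H2-C2 measuring 1.11 Å at the reactant end of the path to H2-C2 measuring 1.47 Å at the transition state. The forecast of 1.38 Å for H2-C2 came out 0.09 Å too short, which counts as a hit.

The pair of new bonds to hydrogen comes next. C3-H5 at the transition state, 1.65 Å, is longer than C8-H2, 1.28 Å. For a common scale across all the bonds, the bond orders are of Wiberg's kind, in the IAO basis and the charges are IAO charges, at B3LYP-D3(BJ)/def2-SVP. For H5, H5-C5 has covered 29% of the way to its product bond order at the transition state and C3-H5 has covered 29% of the way to its product bond order. For H2, H2-C2 has covered 59% of the way to its product bond order and C8-H2 has covered 59% of the way to its product bond order. H2-C2 is further along than H5-C5 at the transition state. In the carbon framework the calculation has a bond order of 1.18 for C2-C5 at the transition state and a bond order of 1.37 for C3-C8. On average the four forming and breaking bonds stand at 44% of their change in bond order. The blind forecast that the transition state would be central holds: this is a central transition state.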